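`C[Se@:8](=[O:5])[C:2]1(C#N)CCCCC[CH2:6]1>>C[Se:8][OH:5].N#C[C:2]1=[CH:6]CCCCC1`

`C[Se@@:8](=[O:5])[C:2]1(C=O)CCCCC[CH2:6]1>>C[Se:8][OH:5].O=C[C:2]1=[CH:6]CCCCC1`

Each of the two reactions drawn here, read from left to right, is a selenoxide syn elimination.

The single change between the two structures is the group on C2: the cyano member carries a cyano group there, the formyl member a formyl group. Each reactant is a cycloheptane ring in which C2 holds that group and also the selenium atom Se8 of a methyl selenoxide, so C2 bears no hydrogen. Se8 carries a methyl group and the oxygen O5. Next to C2 in the ring stands the methylene carbon C6, which bears the hydrogen H6. In both reactions O5 takes H6: the bond H6-O5 forms, while H6-C6 breaks and C2-Se8 breaks. Se8-O5 drops to a single bond, and C6-C2 rises to a double bond. The reacting atoms C2, C6, H6, O5 and Se8 form a ring of five atoms at the transition state. The varied group therefore sits directly on a reacting atom, one that loses a bond, and it stays bonded to that atom in the product. The products are the selenenic acid with the methyl group on Se8 and the former H6 on O5, common to both reactions, and a cycloheptene with the cyano or formyl group on its alkene carbon C2.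

Both kinds of energy are computed on one set of geometries, optimised at B3LYP-D3(BJ)/def2-SVP, with the harmonic frequencies from there; at 1.0 kcal/mol or less a gap counts as too close to call; the level and the medium stay the same throughout: B3LYP-D3(BJ)/def2-SVP, in the gas phase; the two barriers have the same kind of zero: the reactant at its lowest located minimum; the free energies are for 298.15 K, each molecule taken as an ideal gas at 1 atm. The cyano member's barrier stands at 12.5 kcal/mol and the formyl member's at 8.5 kcal/mol in electronic energy: the two lie 4.0 kcal/mol apart, and the formyl member has the lower barrier. In free energy the calculation gives 10.0 kcal/mol for the cyano member and 6.8 kcal/mol for the formyl member; between the two lies a gap of 3.2 kcal/mol, the formyl member being the lower. From electronic energy to free energy the cyano member's barrier moves by -2.5 kcal/mol and the formyl member's by -1.7 kcal/mol; taken as the formyl member's barrier less the cyano member's, the gap is -4.0 kcal/mol in electronic energy and -3.2 kcal/mol in free energy, a move of 0.8 kcal/mol. Over 76 counted pairs, made of 74 reactions of this class, the same change of the kind of energy moves a barrier by 3.9 kcal/mol in the median and a pair's gap by 0.4 kcal/mol, sizes without sign; eight of ten gaps move by 0.9 kcal/mol or less; where the gap is called in electronic energy, in 50 pairs, the order holds in free energy in 40, turns in 1 and is too close to call in 9; this pair is among those counted. Should a further pair of this class come up, the gap in electronic energy carries over to free energy as it is, within 0.9 kcal/mol in eight cases of ten; against a gap's 0.4 kcal/mol, a barrier's own median move is 3.9 kcal/mol: twice as much or more; none of these numbers says how accurate the harmonic treatment is. With 0.8 kcal/mol, the move of this pair's gap lies within the allowance of 0.9 kcal/mol; the order of the two holds, with the formyl member the lower in electronic energy as in free energy.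

How often such an estimate holds was counted on some computed cases of the class; for further cases it may hold less often.

Outside that comparison, on the same geometries, the more reliable ωB97M-V/def2-TZVP gives electronic barriers of 23.1 kcal/mol for the cyano member and 19.7 kcal/mol for the formyl member.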